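On the left of `N#C[C:6]1=[CH:2]C[CH:4]=[CH:1]1.C[C:3](C1CC1)=[S:7]>>C[C@@:3]1(C2CC2)[C@H:4]2C[C@H:2]([C:6](C#N)=[CH:1]2)[S:7]1`, the cyano group sits on C6, right next to C2, and a methylene group bridges C2 and C4 in the five-membered ring. C3 carries a methyl group and a cyclopropyl group and is double-bonded to S7. On the right, the cyano group is still on C6, the methylene group still bridges C2 and C4, and C3 keeps both of its groups.

Two bonds form: C4-C3 and C2-S7. C3-S7 drops to a single bond, C4-C1 and C6-C2 each drop to a single bond, and C1-C6 rises to a double bond. As drawn, from left to right, this step is a hetero-Diels-Alder reaction of a diene with a thiocarbonyl compound.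

Note to self on where the geometries come from: the saddle point and the minima on both sides were optimised at B3LYP-D3(BJ)/def2-SVP, and every other level is a single point on those geometries. At the saddle point the reacting atoms form a ring of six atoms, and the transition state is endo, with the cyclopropyl group as the reference group.

Open questions: what does each of the other levels do to the barrier, what barrier does each one give, and what reaction energy goes with it? Here the level is B3LYP-D3(BJ)/def2-SVP in the gas phase, energies are told in electronic energy and a barrier is measured from the separated molecules, save where something else is named.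

Changing only the basis set, from B3LYP-D3(BJ)/def2-SVP to B3LYP-D3(BJ)/def2-TZVP//B3LYP-D3(BJ)/def2-SVP the barrier, counted from the separated molecules, rises by 3.9 kcal/mol; both barriers are in electronic energy in the gas phase. Changing functional and basis set, from B3LYP-D3(BJ)/def2-SVP to M06-2X/6-311+G(d,p)//B3LYP-D3(BJ)/def2-SVP the barrier, counted from the separated molecules, rises by 3.3 kcal/mol; both barriers are in electronic energy in the gas phase. Changing functional and basis set once more, from B3LYP-D3(BJ)/def2-SVP to ωB97M-V/def2-TZVP//B3LYP-D3(BJ)/def2-SVP the barrier, counted from the separated molecules, rises by 5.4 kcal/mol; both barriers are in electronic energy in the gas phase. Keeping the basis set and changing only the functional, from B3LYP-D3(BJ)/def2-SVP to ωB97X-D/def2-SVP//B3LYP-D3(BJ)/def2-SVP the barrier, counted from the separated molecules, rises by 4.8 kcal/mol; both barriers are in electronic energy in the gas phase.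

Now the barriers themselves, level by level. The barrier in electronic energy above the separated molecules in the gas phase, always with the saddle point and the minima on both sides as optimised at B3LYP-D3(BJ)/def2-SVP, comes to 6.0 kcal/mol at B3LYP-D3(BJ)/def2-SVP, 9.9 kcal/mol at B3LYP-D3(BJ)/def2-TZVP, 9.3 kcal/mol at M06-2X/6-311+G(d,p), 11.4 kcal/mol at ωB97M-V/def2-TZVP and 10.8 kcal/mol at ωB97X-D/def2-SVP.

Now the reaction energies, in the same order of levels. The calculation gives a -23.0 kcal/mol reaction energy at B3LYP-D3(BJ)/def2-SVP in the gas phase, in electronic energy, between the separate, relaxed molecules of the two sides. Next stands a -17.2 kcal/mol reaction energy at B3LYP-D3(BJ)/def2-TZVP//B3LYP-D3(BJ)/def2-SVP in the gas phase, in electronic energy, between the separate, relaxed molecules of the two sides. Then comes a -24.7 kcal/mol reaction energy at M06-2X/6-311+G(d,p)//B3LYP-D3(BJ)/def2-SVP in the gas phase, in electronic energy, between the separate, relaxed molecules of the two sides. After that there is a -25.7 kcal/mol reaction energy at ωB97M-V/def2-TZVP//B3LYP-D3(BJ)/def2-SVP in the gas phase, in electronic energy, between the separate, relaxed molecules of the two sides. The series closes with a -27.4 kcal/mol reaction energy at ωB97X-D/def2-SVP//B3LYP-D3(BJ)/def2-SVP in the gas phase, in electronic energy, between the separate, relaxed molecules of the two sides.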